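`CO[CH2:8][C@@H:9](C#N)[O:6][CH:4]=[O:1]>>CO/[CH:8]=[CH:9]/C#N.[O:6]=[CH:4][OH:1]`

`N#C[C@H:9]([CH2:8]C(F)(F)F)[O:6][CH:4]=[O:1]>>N#C/[CH:9]=[CH:8]/C(F)(F)F.[O:6]=[CH:4][OH:1]`

One class holds both reactions shown: taken from left to right as drawn, either one is an ester pyrolysis (syn elimination of an acid from a carboxylic or carbonic ester).

The single change between the two structures is the group on C8: a methoxy group in the methoxy member, a trifluoromethyl group in the trifluoromethyl member. The left-hand side of each reaction holds one molecule, a formate ester: O6 links the formyl carbon C4, which is double-bonded to O1, to C9, and C9 carries a cyano group and is joined to C8, which carries H8. The right-hand side holds two molecules, formic acid and an alkene with the cyano group on C9. In both members H8-O1 is a new bond on the right-hand side, while H8-C8 is lost and C9-O6 is lost. C8-C9 rises to a double bond, O6-C4 rises to a double bond, and C4-O1 drops to a single bond. On the left-hand side the changed group stands on C8, an atom whose bonds change, one bond from C9; on the right-hand side it stands on the same atom, now an end of the C8-C9 double bond.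

Only the kind of energy changes; level and medium stay B3LYP-D3(BJ)/def2-SVP and the gas phase; for both members the reaction energy is taken between the separate, relaxed molecules of the two sides, right-hand side less left-hand side; the four numbers rest on the structures optimised at B3LYP-D3(BJ)/def2-SVP, on which the harmonic frequencies are computed at the same level; a difference of 1.0 kcal/mol or less is too close to call; above that, the lower reaction energy is the more negative or less positive one; free energy is meant at 298.15 K, with each molecule as an ideal gas at 1 atm; two product molecules have more free motion than the one reactant had, and only the free energy counts that gain of entropy. In electronic energy, 5.2 kcal/mol is computed as the reaction energy of the methoxy member, 16.4 kcal/mol as that of the trifluoromethyl member; the two differ by 11.2 kcal/mol, with the methoxy member the lower. In free energy the methoxy member shows a reaction energy of -8.9 kcal/mol, the trifluoromethyl member one of 1.8 kcal/mol: the methoxy member is lower in reaction energy by 10.7 kcal/mol. Subtracting the methoxy member's reaction energy from the trifluoromethyl member's gives the energy of a formal exchange: the trifluoromethyl member's reaction forwards, the methoxy member's backwards. The step from electronic energy to free energy changes the reaction energy of the methoxy member by -14.1 kcal/mol and that of the trifluoromethyl member by -14.6 kcal/mol: the difference goes from +11.2 kcal/mol to +10.7 kcal/mol, a change of 0.5 kcal/mol. For 204 counted pairs from 220 reactions of the class, the median shift of a reaction energy is 14.7 kcal/mol in size, the median change of a difference 0.6 kcal/mol; eight in ten differences change by 1.1 kcal/mol or less; a lower member is named in electronic energy in 128 pairs; in free energy that member stays lower in 111, gives way in none, and the call is too close in 17; the pairs counted for the class include this pair. If a pair is a new one of this class, the difference in free energy can be put equal to the one in electronic energy, a rule that is off by 1.1 kcal/mol or less eight times out of ten; of the 128 ranked pairs the ranking survives in 111; single reaction energies are shifted at least twice as much, 14.7 kcal/mol against 0.6 kcal/mol in the median; the 1.1 kcal/mol reflects how the differences scatter, not how accurate the harmonic treatment is. Held against that rule, this pair's difference changes by 0.5 kcal/mol, within the rule's 1.1 kcal/mol; the methoxy member stays the lower member, in electronic energy and in free energy.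

How often such an estimate holds was counted on some computed cases of the class; for further cases it may hold less often.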